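Problem. For the step `C[C@@H:7]([OH:9])[C@@H:1](O)[CH:3]=O>>C/[CH:7]=[CH:1]/O.O=[CH:3][OH:9]`, how high is the barrier, and how long are the three forming and breaking bonds O9-C3, C1-C3 and C7-O9 at the transition state? On the convention for the answer: what follows is electronic energy with zero-point energy at ωB97X-D3/def2-TZVP in the gas phase wherever nothing else is named, with each barrier counted from the reactant as the data set optimised it. The energies at ωB97X-D3/def2-TZVP are those of the data set of Grambow, Pattanaik and Green; the set checked that the motion of the imaginary mode fits the bonds that change and reports no path followed down from the saddle point; bond orders, charges and any energy named at B3LYP-D3(BJ)/def2-SVP are ours, on the data set's geometries.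

Solution. The drawn structures are read to begin with. The reactant `C[C@@H:7]([OH:9])[C@@H:1](O)[CH:3]=O` is a chain of four carbons. C7 bears a methyl group and the hydroxyl oxygen O9. C1 is bonded to C7, bears a hydroxyl group of its own, and is bonded to the aldehyde carbon C3. On the product side stand `C/[CH:7]=[CH:1]/O`, an enol, and `O=[CH:3][OH:9]`, formic acid. In the acid, C3 keeps its carbonyl oxygen and its hydrogen, and O9, still with its hydrogen, is bonded to it. So O9-C3 forms, C1-C3 breaks and C7-O9 breaks, while C7-C1 rises to a double bond. No hydrogen changes place. The four reacting atoms C7, C1, C3 and O9 make up a ring of four atoms at the transition state.

What do the three distances look like in that ring? The bonds that break can be set beside their values in the reactant, where the calculation gives C1-C3 at 1.51 Å in the reactant as the data set optimised it and C7-O9 at 1.41 Å. For the saddle point the calculation gives 1.53 Å for O9-C3 and 1.75 Å for C1-C3 and 2.03 Å for C7-O9 at the transition state. For the new bond, the value on the other side is O9-C3 at 1.33 Å in the products as the data set optimised them together.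

How far has each bond come at the saddle point? A word on the measure is needed: the bond orders are of Wiberg's kind, in the IAO basis and the charges are IAO charges, at B3LYP-D3(BJ)/def2-SVP on the data set's geometries. On the bond that forms, O9-C3 stands at 63% of its change in bond order at the transition state. On the two that break, C1-C3 stands at 37% of its change in bond order, and C7-O9 stands at 71% of its change in bond order. Among the breaking pair, the bond order of C1-C3 at the transition state, 0.61, is larger than that of C7-O9, 0.28. The carbon-carbon bond that becomes the double bond of the enol shows a C7-C1 bond order of 1.21 at the transition state. Where does that place the saddle point between the two sides? On average, the three forming and breaking bonds have made 57% of their change in bond order on average, and this is a central transition state.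

Does charge build up on the hydroxyl oxygen that changes its partner? The calculation gives a charge of -0.55 e on O9 in the reactant as the data set optimised it, and then a charge of -0.54 e on O9 at the transition state.

How high is the climb? The calculation gives a barrier of 56.9 kcal/mol in electronic energy with zero-point energy at ωB97X-D3/def2-TZVP in the gas phase (above the reactant as the data set optimised it). How do the two sides stand to one another? The calculation gives a reaction energy of -1.8 kcal/mol in electronic energy with zero-point energy at ωB97X-D3/def2-TZVP in the gas phase (between the two sides as the data set optimised them). For the back reaction it gives a reverse barrier of 58.7 kcal/mol in electronic energy with zero-point energy at ωB97X-D3/def2-TZVP in the gas phase (above the products as the data set optimised them together, as one complex).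

In short: a barrier of 56.9 kcal/mol in electronic energy with zero-point energy at ωB97X-D3/def2-TZVP in the gas phase (above the reactant as the data set optimised it); O9-C3 at 1.53 Å and C1-C3 at 1.75 Å and C7-O9 at 2.03 Å at the transition state.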